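Note to self: start with what hangs on the reacting atoms in `[CH:8]#[N+:3][NH-:2].COC[C:1]#[N:4]>>COC[c:1]1[nH:2][n:3][cH:8][n:4]1`. C8 carries one hydrogen and is triple-bonded to N3, which has the formal plus charge; N2, next to N3, carries one hydrogen and the formal minus charge. On the other molecule, C1 carries the methoxymethyl group, with its ether oxygen one carbon away, and is triple-bonded to N4, the far end of the nitrile. As drawn, from left to right, this step is a 1,3-dipolar cycloaddition of a nitrile imine to a nitrile. Two bonds form between the molecules, C8-N4 and N2-C1, and the triple bonds C8-N3 and N4-C1 each become ring bonds. New in the product is a ring of five atoms, and the formal charges are gone: C1 bears the methoxymethyl group, C8 and N2 one hydrogen each, and N3 and N4 ring bonds alone. B3LYP-D3(BJ)/def2-SVP, gas phase, for energies, geometries and harmonic frequencies alike; in this class two molecules meet at the saddle point, and both barriers count from the separated molecules. The energy that vibrations keep at absolute zero, the zero-point energy, differs between starting point and saddle point: that difference is added to the electronic barrier. This step's barrier is 4.4 kcal/mol in electronic energy and 5.8 kcal/mol with zero-point energy: a correction of +1.4 kcal/mol. +0.8 kcal/mol is the median correction over 39 of the class's steps, and +0.5 kcal/mol to +1.3 kcal/mol holds four in five of them; the step told here lies over that range. An estimate for a further step of the class: its electronic barrier and 0.8 kcal/mol on top, give or take 0.5 kcal/mol; at least four counted steps in five bear that out. Here: 5.2 kcal/mol by the sum, 5.8 kcal/mol by the calculation: 0.6 kcal/mol apart, outside the margin.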